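`[N-:5]=[N+:3]=[O:4].CC(=O)[C:1]1=[CH:8]CCCC1>>CC(=O)[C@:1]12CCCC[C@H:8]1[N:5]=[N:3][O:4]2`

`[N-:5]=[N+:3]=[O:4].CO[C:1]1=[CH:8]CCCC1>>CO[C@:1]12CCCC[C@H:8]1[N:5]=[N:3][O:4]2`

One class holds both reactions shown: taken from left to right as drawn, either one is a 1,3-dipolar cycloaddition of nitrous oxide to an alkene.

Same in the acetyl member and the methoxy member: the left-hand side holds nitrous oxide, its chain running N5, N3, O4, with a negative formal charge on N5 and a positive one on N3. Beside it stands a cyclohexene whose ring double bond is C1-C8. The right-hand side is one molecule in each case, and those formal charges are gone. Two bonds are new there: O4-C1 forms and N5-C8 forms. They close a five-membered ring of C1, C8, N5, N3 and O4, fused to the carbocycle along C1-C8. C1-C8 drops to a single bond. O4-N3 drops to a single bond. The one change from member to member is the group on C1. In the acetyl member it is an acetyl group, attached through its carbonyl carbon; in the methoxy member it is a methoxy group, attached through its oxygen. Note for later: on both sides that group sits directly on an atom whose bonds change. On the left C1 is an alkene carbon; on the right C1 is a ring-fusion carbon that also bears O4.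

Which member has the lower, that is the more negative, reaction energy is said only for differences above 1.0 kcal/mol; both reaction energies are defined alike: the difference between the separate, relaxed molecules of the two sides, with the left-hand side subtracted; the structures of reactants and products were optimised once, in the gas phase, and both media use them; the level B3LYP-D3(BJ)/def2-SVP and electronic energy are common to the four reaction energies. Taken in the gas phase, the reaction energy is -4.4 kcal/mol in the acetyl member's case and -9.1 kcal/mol in the methoxy member's; the two differ by 4.7 kcal/mol, with the methoxy member the lower. For the reaction energy in a conductor-like polarizable continuum model of toluene the calculation returns -4.8 kcal/mol for the acetyl member and -10.1 kcal/mol for the methoxy member; the difference comes to 5.3 kcal/mol, and the lower value belongs to the methoxy member. The difference, the methoxy member's reaction energy less the acetyl member's, is itself a reaction energy: that of a formal exchange, the methoxy member's reaction run forwards and the acetyl member's run backwards. The acetyl member's reaction energy shifts by -0.4 kcal/mol between the gas phase and the conductor-like model of toluene; the methoxy member's shifts by -1.0 kcal/mol; that takes the difference from -4.7 kcal/mol to -5.3 kcal/mol: a change of 0.6 kcal/mol. For this class the count runs over 104 pairs, which draw on 119 reactions: the median sizes are 0.9 kcal/mol for the shift of a reaction energy and 0.3 kcal/mol for the change of a difference; in eight pairs out of ten the change stays at 0.6 kcal/mol or less; ranking is possible in the gas phase for 76 pairs: in the conductor-like model of toluene the ranking comes out the same in 68, opposite in none, too close to call in 8; this pair was itself counted. For one more pair from the class, carry the difference in the gas phase over unchanged; eight times out of ten the difference in the conductor-like model of toluene lies within 0.6 kcal/mol of that; the lower member stays the lower in 68 of 76 pairs that can be ranked; for a single reaction energy the median shift is 0.9 kcal/mol, two times the difference's 0.3 kcal/mol or more; whether the continuum model is right in itself, these counts do not say. This pair's own difference changes by 0.6 kcal/mol between the two settings, within the rule's 0.6 kcal/mol; in the gas phase as in the conductor-like model of toluene, the lower reaction energy belongs to the methoxy member.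

How often such an estimate holds was counted on some computed cases of the class; for further cases it may hold less often.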